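Both paths start from the same molecule, `c1ccc(O[C:1]([CH2:3][O:2][CH:6]=[CH2:5])=[CH2:9])cc1`, and both end in the same molecule, `c1ccc(O[C:1](=[CH2:3])[CH2:9][CH2:5][CH:6]=[O:2])cc1`. Read the starting structure along its chain. C1 carries the phenoxy group and a double bond out to the methylene carbon C9. C1 also carries C3, another methylene carbon, and C3 is tied through O2 to a vinyl group. In that vinyl group, C6 is the carbon bonded to O2 and C5 is the methylene end. The molecule therefore holds two carbon-carbon double bonds, one at each end of a chain of six atoms: C9, C1, C3, O2, C6, C5. The two ends of that chain, C9 and C5, are the atoms that meet.

The whole change is written as `c1ccc(O[C:1]([CH2:3][O:2][CH:6]=[CH2:5])=[CH2:9])cc1>>c1ccc(O[C:1](=[CH2:3])[CH2:9][CH2:5][CH:6]=[O:2])cc1`. C5-C9 forms. O2-C3 breaks. C6-O2 rises to a double bond, giving the aldehyde at the end of the product. C3-C1 rises to a double bond, and C3 becomes the methylene end on the carbon that holds the phenoxy group. C5-C6 drops to a single bond, and C1-C9 drops to a single bond.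

Each path carries out all of this with the same atoms, and at each transition state the reacting atoms form a ring of six. The fork lies in the name of that ring: one path goes through a chair, the other through a boat. The bonds made and the bonds broken are identical on both.

That leaves several open questions. At each transition state, which has come further, the breaking O2-C3 or the forming C5-C9? Do the two ring shapes differ in the lengths of those bonds, or in the charges on the atoms? How high is each barrier from the common starting point? Does the ring shape make any difference to the energy of the overall change?

Judging how far a bond has come needs a yardstick. By bond order is meant the Wiberg bond order in the IAO basis, by charge the IAO charge, at B3LYP-D3(BJ)/def2-SVP. Start with the chair path. O2-C3 is further along than C5-C9 at the chair transition state. Now the boat path, built from the same six atoms. At the boat transition state, O2-C3 is further along than C5-C9. Where along the path does each saddle point stand? The transition state is central in both paths.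

Now the two ring shapes go side by side, in the distances of the bonds being made and broken and in the charges on the atoms that carry them. The two paths are about the same in the C5-C9 distance, the O2-C3 distance, the charge on C5, the charge on O2, the charge on C3 and the charge on C9, all at the transition state.

Next comes the height of each path above the one starting point. For the energies, the level is ωB97M-V/def2-TZVP//B3LYP-D3(BJ)/def2-SVP in the gas phase and the energies are given in electronic energy, unless something else is named; a barrier is counted from the reactant at its lowest located minimum. Going from the boat path to the chair path lowers the barrier in electronic energy above the reactant at its lowest located minimum at ωB97M-V/def2-TZVP//B3LYP-D3(BJ)/def2-SVP in the gas phase by 2.6 kcal/mol, from 38.3 kcal/mol to 35.7 kcal/mol. On these barriers, the chair path is favoured over the boat path, of the paths computed.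

Both paths end in the same product, and the overall change can be set side by side as well. The reaction energy in electronic energy between the separate, relaxed molecules of the two sides at ωB97M-V/def2-TZVP//B3LYP-D3(BJ)/def2-SVP in the gas phase on the boat path, -19.0 kcal/mol, and that on the chair path, -19.0 kcal/mol, are about the same.

One last pair of barriers remains to place beside the first pair. The barrier in electronic energy above the reactant at its lowest located minimum at B3LYP-D3(BJ)/def2-SVP in the gas phase on the boat path, 32.7 kcal/mol, is higher than that on the chair path, 29.0 kcal/mol.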